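Student: How does the fragmentation of `C=N/C=C\C(=C)C(C)O` run along its path, and where does the top of it lie?

Let us begin with what the drawing shows. With labels the reactant is `C=N/[CH:6]=[CH:3]\[C:7](=C)[CH:4](O)[CH3:5]`. C4 carries a hydroxyl group and the methyl carbon C5, and it is joined to C7. C7 bears a terminal methylene group through a double bond and is linked to C3. C3 is doubly bonded to C6, and C6 carries the nitrogen of an imine. H5 sits on C5. The atoms H5, C5, C4, C7, C3 and C6 can be counted round as a ring of six atoms.

The products are `[CH2:5]=[CH:4]O` and `C=[C:7]=[CH:3][CH2:6]N=C`. To get there, C5-H5 breaks and C4-C7 breaks, while C6-H5 forms. C4-C5 rises to a double bond, C7-C3 rises to a double bond, and C6-C3 drops to a single bond.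

What would one say from the structures alone? A forecaster who saw no numbers reasoned that the hydroxyl group on C4 should ease the step by pushing electron density into the growing C4-C5 double bond. The forecaster thought that the cumulated double bonds of the product and the partly broken conjugation of the chain would work against this. On balance it expected a barrier at the easier end of what such fragmentations demand. The forecaster argued that C4-C7 would stretch before the hydrogen leaves C5, since it judged the carbon-carbon bond the weaker and more polarizable partner. It reasoned that this stretching should make C6 ready to accept the hydrogen, and that the oxygen would steady developing positive character at C4. The forecaster pictured a single stage, and it expected a transition state midway between the two ends.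

Now the path itself. Two conventions come beforehand: what follows is electronic energy at B3LYP-D3(BJ)/def2-SVP in the gas phase wherever nothing else is named, with each barrier counted from the minimum at the reactant end of the path. Also, charges are IAO charges and bond orders are Wiberg bond orders in the IAO basis.

Look at the carbon-carbon bond and the two bonds to H5 on the way up: at 26% of the stretch of the path in which the bonds change the electronic energy at B3LYP-D3(BJ)/def2-SVP in the gas phase is 44.6 kcal/mol above the minimum at the reactant end of the path, with C6-H5 at 1.84 Å (bond order 0.07), C5-H5 at 1.11 Å (0.88), C4-C7 at 2.02 Å (0.72).

Next, ask where the top lies. The calculation gives that the transition state comes at 58% of the stretch of the path in which the bonds change. For the height of the top, the calculation gives a barrier of 66.3 kcal/mol in electronic energy above the minimum at the reactant end of the path at B3LYP-D3(BJ)/def2-SVP in the gas phase. On the same geometries a second method gives a barrier of 74.7 kcal/mol in electronic energy above the minimum at the reactant end of the path at ωB97M-V/def2-TZVP//B3LYP-D3(BJ)/def2-SVP in the gas phase. On the height: the blind forecast of 42.0 kcal/mol for the barrier in electronic energy above the minimum at the reactant end of the path at B3LYP-D3(BJ)/def2-SVP in the gas phase came out 24.3 kcal/mol too low.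

On the position of the top: the blind forecast that the transition state would be central holds: judged by how far the bond changes have come, the transition state is central.

What about the two bonds to H5 at that place? The calculation finds that at the transition state, C5-H5 and C6-H5 are about equally far along.

On the sequence of the two breaking bonds: the blind forecast that C4-C7 would change before C5-H5 along the path has the numbers leaning its way: they put C4-C7 ahead on the way up, though not by enough on every measure for a firm call.

On the shape of the path: the forecast that the path would run in one stage holds: the path has a single stage.

Finally, look at the product end of the path, where the two fragments part: at 96% of the stretch of the path in which the bonds change the electronic energy at B3LYP-D3(BJ)/def2-SVP in the gas phase is 48.8 kcal/mol above the minimum at the reactant end of the path, with C6-H5 at 1.11 Å (bond order 0.86), C5-H5 at 1.96 Å (0.05), C4-C7 at 2.61 Å (0.04).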